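Across `O=c1o[cH:2][cH:6][cH:3][cH:7]1.Brc1ccc([CH:5]=[CH2:9])cc1>>O=C1O[C@@H:2]2[CH:6]=[CH:3][C@H:7]1[C@@H:5](c1ccc(Br)cc1)[CH2:9]2`, C7-C5 and C2-C9 form, while C5-C9, C7-C3 and C6-C2 each drop to a single bond and C3-C6 rises to a double bond; no atom pair loses its bond outright.

As drawn, from left to right, this step is a Diels-Alder reaction of a 2-pyrone with an alkene.

The pyrone `O=c1[cH:7][cH:3][cH:6][cH:2]o1` is a six-membered ring of five carbons and one oxygen, with a carbonyl group on a carbon beside that oxygen. Its other four ring carbons each carry one hydrogen and run from C2, bonded to the ring oxygen, through C6 and C3 to C7, bonded to the carbonyl carbon. The alkene `[CH2:9]=[CH:5]c1ccc(Br)cc1` is a benzene ring bearing a vinyl group with a bromine atom para to it. C5 is the vinyl carbon bonded to the benzene ring and carries one hydrogen, while C9 is the terminal methylene carbon. The new bonds join C7, the carbonyl end of the pyrone, to the aryl-bearing C5, and C2, the oxygen-bearing end, to the methylene carbon C9.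

The product `O=C1O[C@@H:2]2[CH:6]=[CH:3][C@H:7]1[C@@H:5](c1ccc(Br)cc1)[CH2:9]2` is a bridged bicyclic lactone with C2 and C7 as its bridgeheads. Three bridges of two atoms each link them: the ring oxygen with the carbonyl carbon, C6 with C3, and C9 with C5. C2 now bears the ring oxygen, C6, C9 and one hydrogen. C7 bears C3, the carbonyl carbon, C5 and one hydrogen. C5 bears the para-bromophenyl group and one hydrogen, and C9 is a methylene group between C5 and C2.

The geometries come from B3LYP-D3(BJ)/def2-SVP and stay the same at both levels; electronic energies in the gas phase are used throughout; each reaction energy is taken between the separate, relaxed molecules of the two sides.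

From B3LYP/def2-SVP to B3LYP-D3(BJ)/def2-SVP this step's reaction energy goes from -13.4 kcal/mol to -23.2 kcal/mol: a shift of -9.8 kcal/mol.

Within the class, over 317 counted steps, the median shift is -10.4 kcal/mol and eight of ten fall between -12.2 kcal/mol and -8.8 kcal/mol; this step is among those counted and lies inside that span.

For a further step of this class, take 10.4 kcal/mol off its reaction energy at B3LYP/def2-SVP to estimate the one at B3LYP-D3(BJ)/def2-SVP, allowing 1.8 kcal/mol, that span's farthest reach from its median; it is the shift's spread that the margin measures: how near either level comes to the true value is another matter.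

This step by the rule: -13.4 kcal/mol less 10.4 kcal/mol comes to -23.8 kcal/mol; at B3LYP-D3(BJ)/def2-SVP the calculation gives -23.2 kcal/mol, a gap of 0.6 kcal/mol, inside the margin.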